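Student: What happens when `[H]/N=N\C=O` tries to close to the ring `c1n[nH]o1`, and how high is the climb?

Let us start the way a forecaster did who saw only the two drawings. The forecaster thought at once of a ring closure of a conjugated chain of four atoms, and it reasoned that everything in the structures should make it difficult. The end nitrogen would have to swing onto the carbonyl oxygen, and the forecaster pictured the angles along the chain being pinched hard to allow that. The forecaster argued that two strong double bonds would be given up in exchange for one weak nitrogen-oxygen single bond inside a small ring. The hydrogens on the end nitrogen and on the formyl carbon were thought to offer no help. The forecaster judged that the chain should need no isomerisation to bring its ends together, so it expected the cost to come from bond reorganisation. From this the forecaster concluded that the barrier should lie above what pericyclic reactions usually ask. The forecaster inferred that the product would lie above the reactant in energy, and it reasoned that the transition state should therefore look like the product and come late. The new bond was expected to be partly made there, yet still stretched compared with an ordinary single bond.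

Now the drawings once more, with labels: `[H]/[N:6]=[N:9]\[CH:8]=[O:5]>>[o:5]1[nH:6][n:9][cH:8]1`. The one new bond is N6-O5, which forms and closes a ring of four atoms. N9-N6 drops to a single bond, C8-N9 rises to a double bond, and C8-O5 drops to a single bond. As for the course of the closure, the path runs in one stage.

Begin with geometry. The optimised saddle point has an N6-O5 distance of 1.94 Å at the transition state, and the closed ring has an N6-O5 distance of 1.47 Å at the product end of the path. On that distance, the blind forecast of 1.82 Å for N6-O5 at the transition state came out 0.12 Å too short, which counts as a hit.

For the energies a convention is needed: what follows is electronic energy at ωB97M-V/def2-TZVP on geometries from B3LYP-D3(BJ)/def2-SVP in the gas phase wherever nothing else is named, with each barrier counted from the minimum at the reactant end of the path. The closure comes with a reaction energy in electronic energy between the minima at the two ends of the path at ωB97M-V/def2-TZVP//B3LYP-D3(BJ)/def2-SVP in the gas phase that comes to 34.1 kcal/mol. The climb itself is found as a barrier of 57.1 kcal/mol in electronic energy above the minimum at the reactant end of the path at ωB97M-V/def2-TZVP//B3LYP-D3(BJ)/def2-SVP in the gas phase. The blind forecast of 50.0 kcal/mol for the barrier in electronic energy above the minimum at the reactant end of the path at ωB97M-V/def2-TZVP//B3LYP-D3(BJ)/def2-SVP in the gas phase came out 7.1 kcal/mol too low.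

How far have the bonds come at the top? A word on the quantities: charges are IAO charges and bond orders are Wiberg bond orders in the IAO basis, at B3LYP-D3(BJ)/def2-SVP. The saddle point carries an N6-O5 bond order of 0.57 at the transition state, an N9-N6 bond order of 1.36 and a C8-N9 bond order of 1.55. Beside these stands a C8-O5 bond order of 1.34. Counted along its own change, N6-O5 stands at 56% of its change in bond order. Regarding the place of the saddle point on the path, the blind forecast that the transition state would be late does not hold: the transition state is central.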